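`[N-:2]=[N+:7]=[O:9].CNC(=O)[CH:1]=[CH2:6]>>CNC(=O)[C@@H:1]1[N:2]=[N:7][O:9][CH2:6]1`

`[N-:2]=[N+:7]=[O:9].CC(C)(C)[CH:1]=[CH2:6]>>CC(C)(C)[C@H:1]1[N:2]=[N:7][O:9][CH2:6]1`

The two reactions drawn here belong to one class: read from left to right, each is a 1,3-dipolar cycloaddition of nitrous oxide to an alkene.

One change separates the two drawings: the group on C1. In the methylcarbamoyl member, C1 carries a carbonyl carbon whose nitrogen bears a methyl group; in the tert-butyl member, C1 carries a carbon with three methyl groups. Each alkene has C1 doubly bonded to C6, a methylene end. The partner in both is nitrous oxide, a three-atom chain with N2 at one end, N7 in the middle and O9 at the other end, drawn with a negative charge on N2 and a positive charge on N7. Two bonds form: O9-C6 and N2-C1. C6-C1 drops to a single bond, and O9-N7 drops to a single bond. The changed group therefore sits directly on a reacting atom, one that takes on a new bond. Each product is a five-membered ring of C1, N2, N7, O9 and C6, drawn with a double bond between N2 and N7 and with the group still on C1.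

No structure is optimised anew for the other kind of energy: geometries and harmonic frequencies are those of B3LYP-D3(BJ)/def2-SVP; either member's barrier starts from the separated molecules; every barrier below is computed at B3LYP-D3(BJ)/def2-SVP in the gas phase; a gap is called only where it is larger than 1.0 kcal/mol; 298.15 K and 1 atm, ideal gas, are the conditions of the free energies; from two separated molecules a barrier in free energy also counts the free motion that is lost when the two move as one at the saddle point, which the electronic energy leaves out.

In electronic energy one finds a barrier of 22.3 kcal/mol for the methylcarbamoyl member and of 23.6 kcal/mol for the tert-butyl member: the two lie 1.3 kcal/mol apart, and the methylcarbamoyl member has the lower barrier.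

The methylcarbamoyl member's barrier stands at 34.1 kcal/mol and the tert-butyl member's at 35.7 kcal/mol in free energy, a gap of 1.6 kcal/mol with the methylcarbamoyl member as the lower.

The change from electronic energy to free energy moves the methylcarbamoyl member's barrier by +11.8 kcal/mol and the tert-butyl member's by +12.1 kcal/mol; the gap, the tert-butyl member's barrier less the methylcarbamoyl member's, goes from +1.3 kcal/mol to +1.6 kcal/mol: a move of 0.3 kcal/mol.

Over 214 counted pairs, made of 201 reactions of this class, the sizes of the moves have these medians: 12.1 kcal/mol for a barrier, 0.3 kcal/mol for a gap; for eight of ten gaps the move is 0.7 kcal/mol or less; 120 of the pairs have a gap that is called in electronic energy: in free energy the order is kept in 103 of these, turned round in none and too close to call in 17; this pair is one of those counted.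

As for a further pair of this class, take the gap in electronic energy as the estimate of the gap in free energy, usually to within 0.7 kcal/mol; the barriers themselves move at least twice as far: 12.1 kcal/mol in the median against 0.3 kcal/mol; none of these numbers says how accurate the harmonic treatment is.

With 0.3 kcal/mol, the move of this pair's gap lies within the allowance of 0.7 kcal/mol; and the order stands: the lower barrier is the methylcarbamoyl member's in electronic energy and in free energy.

How often such an estimate holds was counted on some computed cases of the class; for further cases it may hold less often.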